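Question: what barriers do the boat and the chair path have in the rearrangement of `CO[C:8]([O:1][CH2:6][C:5](F)=[CH2:9])=[CH2:2]`, and how do their transition states differ?

Start with the structures as drawn. C8 carries the methoxy group and the oxygen O1, and it has a double bond to the methylene end C2. O1 leads on to the methylene carbon C6. C6 is joined to C5, which bears the fluorine atom and has a double bond to the methylene end C9. C2 and C9 carry only hydrogens, and these two ends are the atoms that meet. The labelled step is `CO[C:8]([O:1][CH2:6][C:5](F)=[CH2:9])=[CH2:2]>>CO[C:8](=[O:1])[CH2:2][CH2:9][C:5](F)=[CH2:6]`.

One bond forms, C2-C9, and one breaks, O1-C6. In the same step C8-O1 rises to a double bond and C6-C5 rises to a double bond, while C2-C8 drops to a single bond and C5-C9 drops to a single bond. The product is the ester `[CH2:6]=[C:5](F)[CH2:9][CH2:2][C:8](=[O:1])OC`, with the fluorine atom on C5 in a new terminal alkene. Both paths make and break the same bonds, and in both the reacting atoms form a ring of six atoms. They go by the shape of that ring: boat in one, chair in the other.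

The forecaster reasoned that the two paths were a conformational pair of one concerted step. It thought that the methoxy group on C8 would not discriminate between chair and boat. It reasoned that the fluorine on C5 should act equally in both paths. The forecaster expected that the chair path would have the lower barrier, because the boat would impose eclipsing of the two partial pi systems and flagpole-like interactions across the ring. The forecaster judged that no ring constraint or large group would offset this, and it expected that the gap would be a typical intrinsic chair-boat difference, slightly reduced by the small substituents.

Energies come next: unless something else is named, an energy here is an electronic energy at ωB97M-V/def2-TZVP on geometries from B3LYP-D3(BJ)/def2-SVP in the gas phase, and a barrier is counted from the reactant at its lowest located minimum. On the order of the two barriers, the blind forecast that the chair path would have the lower barrier holds: the barrier in electronic energy above the reactant at its lowest located minimum at ωB97M-V/def2-TZVP//B3LYP-D3(BJ)/def2-SVP in the gas phase on the boat path, 30.0 kcal/mol, is higher than that on the chair path, 27.1 kcal/mol. The blind forecast of 4.0 kcal/mol for the gap by which the chair path would lie below the other, both barriers taken in electronic energy above the reactant at its lowest located minimum at ωB97M-V/def2-TZVP//B3LYP-D3(BJ)/def2-SVP in the gas phase, came out 1.1 kcal/mol too large, which counts as a hit. The barrier in electronic energy above the reactant at its lowest located minimum at ωB97M-V/def2-TZVP//B3LYP-D3(BJ)/def2-SVP in the gas phase of the chair path lies 2.9 kcal/mol below that of the boat path, and the chair path is favoured over the boat path, of the paths computed. A second pair of barriers stands beside these: the barrier in electronic energy above the reactant at its lowest located minimum at B3LYP-D3(BJ)/def2-SVP in the gas phase on the chair path, 22.6 kcal/mol, is lower than that on the boat path, 23.8 kcal/mol. For the overall step, the reaction energy in electronic energy between the separate, relaxed molecules of the two sides at ωB97M-V/def2-TZVP//B3LYP-D3(BJ)/def2-SVP in the gas phase on the boat path, -38.4 kcal/mol, and that on the chair path, -38.4 kcal/mol, are about the same.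

Now to the transition states themselves. For how far each bond has come, by bond order is meant the Wiberg bond order in the IAO basis, at B3LYP-D3(BJ)/def2-SVP. The boat path comes to C2-C9 at 2.51 Å and O1-C6 at 1.85 Å at the boat transition state. At the boat transition state, C2-C9 is less advanced than O1-C6. The chair path comes to C2-C9 at 2.45 Å and O1-C6 at 1.84 Å at the chair transition state, and at the chair transition state, O1-C6 is further along than C2-C9. The transition state is early in both paths. The two paths are about the same in the O1-C6 distance, the mean share of their change in bond order that the two forming and breaking bonds have made and the synchronicity, all at the transition state. Between the two shapes, C2-C9 at the boat transition state, 2.51 Å, is longer than that bond at the chair transition state, 2.45 Å.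

Does the C2-C9 distance at the transition state go along with the barrier here?

In this pair the lower barrier in electronic energy above the reactant at its lowest located minimum at ωB97M-V/def2-TZVP//B3LYP-D3(BJ)/def2-SVP in the gas phase goes with the shorter C2-C9 distance at the transition state.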